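Look at the board with me: `CO[B:6](OC)[CH2:9][C:3](c1cccnc1)=[O:7]>>CO[B:6](OC)[O:7][C:3](c1cccnc1)=[CH2:9]`. The step drawn here, read from left to right, is a 1,3-shift of boron from carbon to oxygen in an alpha-boryl ketone. What do you see at the reacting atoms on the left? Start at B6: it carries two methoxy groups, and its remaining bond runs to C9. C9 is a methylene carbon that joins boron to C3. C3 is the carbonyl carbon, double-bonded to O7, and its remaining bond goes to a pyridine ring. Count round that ring and you find six atoms, with one ring carbon between the attachment carbon and the nitrogen. Which molecule is that? A ketone carrying a dimethoxyboryl group on its alpha carbon. And the molecule on the right? It is an enol borate: B6 has three oxygens around it, those of the two methoxy groups and O7, and O7 links boron to C3. What is new, and what is gone? The B6-O7 bond forms and the B6-C9 bond breaks. C9-C3 rises to a double bond, and C3-O7 drops to a single bond. On the right, C9 is a terminal methylene carbon. Both levels are run on one set of geometries, from B3LYP-D3(BJ)/def2-SVP; all energies are electronic energies in the gas phase; each reaction energy is taken between the reactant and the product, each at its lowest located minimum. This step's reaction energy is -13.1 kcal/mol at M06-2X/def2-TZVP and -9.7 kcal/mol at ωB97M-V/def2-TZVP; the shift is +3.4 kcal/mol. Within the class, over 68 counted steps, shifts run from +2.5 kcal/mol to +3.6 kcal/mol in eight cases of ten, with a median of +2.8 kcal/mol; this step is among those counted and lies inside that span. For a further step in this class, add 2.8 kcal/mol to the value at M06-2X/def2-TZVP, and the result estimates its reaction energy at ωB97M-V/def2-TZVP, with a margin of 0.8 kcal/mol (how far the span above reaches from its median); that margin is on the change of level alone. This step by the rule: -13.1 kcal/mol plus 2.8 kcal/mol comes to -10.3 kcal/mol; at ωB97M-V/def2-TZVP the calculation gives -9.7 kcal/mol; the difference, 0.6 kcal/mol, is inside the margin.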